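Start with what hangs on each reacting atom in the drawing: `C/[N:2]=[N+:8](\C)[N-:3]C(=O)C(F)(F)F.N#CC[CH:1]=[CH2:5]>>C[N:2]1[N:8](C)[N:3](C(=O)C(F)(F)F)[C@@H:1](CC#N)[CH2:5]1`. The step drawn here, read from left to right, is a 1,3-dipolar cycloaddition of an azimine to an alkene.

The azimine `C/[N:2]=[N+:8](\C)[N-:3]C(=O)C(F)(F)F` is a chain of three nitrogens. N2, at one end, carries a methyl group and is joined by a double bond to N8. N8, the middle nitrogen, carries the formal plus charge and a second methyl group. N3, at the other end of the chain, carries the formal minus charge and a trifluoroacetyl group, bound through its carbonyl carbon. The three fluorines sit on the carbon next to that carbonyl, two bonds away from N3.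

The alkene `[CH2:5]=[CH:1]CC#N` is a short chain with its double bond at the end. C5 is the bare methylene end, with two hydrogens and no substituent. C1 is the inner alkene carbon: it bears one hydrogen and a cyanomethyl group, so one methylene stands between C1 and the cyano group.

Which atoms pair up? N2, the methyl-bearing end of the chain, meets C5, and N2-C5 forms. N3, the acylated end, meets C1, and N3-C1 forms. N2-N8 drops to a single bond, and C5-C1 drops to a single bond. N8-N3 is drawn as a single bond on both sides of the arrow. At the saddle point the reacting atoms form a ring of five atoms, and the shape is endo.

The product `C[N:2]1[CH2:5][C@H:1](CC#N)[N:3](C(=O)C(F)(F)F)[N:8]1C` is a five-membered ring of three nitrogens and two carbons, with no formal charges. C1, which now bears N3 and the cyanomethyl group, is a stereocentre, drawn with one configuration.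

Barriers from the complex of the two partners, in electronic energy, in the gas phase, on geometries optimised at B3LYP-D3(BJ)/def2-SVP. From the separated molecules this step's barrier at B3LYP-D3(BJ)/def2-SVP reads 1.3 kcal/mol; they first bind to a complex 13.9 kcal/mol below them, and from that complex the barriers here are counted. One caution: in a basis of this size each partner borrows the other's basis functions once the two are close, which lowers the complex and the transition state by a few kcal/mol against the separated molecules (basis-set superposition). This step's barrier is 15.2 kcal/mol at B3LYP-D3(BJ)/def2-SVP and 18.1 kcal/mol at B3LYP-D3(BJ)/def2-TZVP: it moves by +2.9 kcal/mol. Among the 186 steps of its class computed alike the median move is +2.9 kcal/mol; between +2.0 kcal/mol and +3.9 kcal/mol lie eight of ten: this step lies inside that span. For a next step of this class computed alike: add the class's median to the barrier at B3LYP-D3(BJ)/def2-SVP and allow for 1.0 kcal/mol: in eight of ten or more of these steps the sum lay that near the barrier at B3LYP-D3(BJ)/def2-TZVP. For this step the sum is 18.1 kcal/mol and the barrier at B3LYP-D3(BJ)/def2-TZVP 18.1 kcal/mol: 0.0 kcal/mol apart, within the allowance; with nothing added the two barriers lie 2.9 kcal/mol apart; this step is itself among the 186 steps counted.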